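`Br[C:7]#[N+:8][O-:5].C1C[C:1](=[O:9])C1`

The ring of atoms in which the bonds change is the one at the saddle point, five reacting atoms, C7, N8, O5, C1 and O9, all labelled in the drawing: `Br[C:7]#[N+:8][O-:5].C1C[C:1](=[O:9])C1>>Br[C:7]1=[N:8][O:5][C:1]2(CCC2)[O:9]1`. As drawn, from left to right, this step is a 1,3-dipolar cycloaddition of a nitrile oxide to a carbonyl group.

Two molecules stand left of the arrow. One is a three-atom chain, C7, N8, O5, with a bromine on C7 and nothing else on that carbon. C7 and N8 share a triple bond, N8 carries a formal plus charge, O5 carries a formal minus charge, and O5 is joined to N8 by a single bond. The other molecule is cyclobutanone, a four-membered carbon ring. C1 is its carbonyl carbon, O9 is its oxygen, and the remaining three ring atoms are methylene groups, none of which is labelled.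

Two bonds form. C7-O9 joins the carbon end of the chain to the carbonyl oxygen, and O5-C1 joins the oxygen end of the chain to the carbonyl carbon. O9-C1 drops to a single bond. C7-N8, triple on the left of the arrow, is a double bond on the right. O5-N8 is drawn single on both sides, and neither formal charge appears on the right. No hydrogen moves and no atom leaves: the product holds every atom of both molecules.

New in the product is the ring C7, N8, O5, C1, O9, and C1 is a spiro centre shared with the four-membered carbon ring. C1 now bears two oxygens and two ring methylene groups, and C7 bears its bromine, O9 and the double bond to N8.

Counted from the separated molecules; in this class two molecules meet at the saddle point; all at B3LYP-D3(BJ)/def2-SVP in the gas phase, the geometries and harmonic frequencies too. Added here is the change in zero-point energy, the energy that a molecule's vibrations keep even at absolute zero. This reaction's barrier: 10.6 kcal/mol in electronic energy, 11.6 kcal/mol with zero-point energy; the correction is +1.0 kcal/mol. Over 47 counted reactions of the class: a median of +1.0 kcal/mol, +0.7 kcal/mol to +1.7 kcal/mol for four in five. Adding 1.0 kcal/mol to the electronic barrier of each of these reactions gave the one with zero-point energy to within 0.7 kcal/mol in at least four cases in five: the margin to keep. Here: 11.6 kcal/mol by the sum, 11.6 kcal/mol by the calculation: 0.0 kcal/mol apart, inside the margin.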